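Both members carry a ketone group and a primary alcohol group at the two sides of one methylene unit: `CC[C:9](C[CH2:2][OH:4])=[O:7]` in the ethyl member and `C[C:9](C[CH2:2][OH:4])=[O:7]` in the methyl member. The carbonyl carbon is C9 and its oxygen is O7. The carbinol carbon is C2, which bears H2 and the hydroxyl oxygen O4, and O4 bears H4. In the products, `CC[CH:9](C[CH:2]=[O:4])[OH:7]` and `C[CH:9](C[CH:2]=[O:4])[OH:7]`, the roles of the two carbons are exchanged. C9-H2 forms and O7-H4 forms, whereas C2-H2 breaks and O4-H4 breaks. C2-O4 rises to a double bond, and C9-O7 drops to a single bond. The reacting atoms make up a ring of six atoms at the transition state. The group that varies sits directly on C9, an atom that receives a new bond.

The forecaster reasoned that an ethyl group would donate slightly more electron density to C9 than a methyl group. The carbonyl carbon should then accept H2 a little less willingly. The forecaster thought that the same donation would also stabilise the ketone reactant and, mistakenly, that this would offset part of the effect at the transition state; stabilising a reactant raises the barrier, so the two act in the same direction. An influence from one bond beyond the reacting centre was expected to be strongly attenuated. The forecaster concluded that the two barriers should be about the same.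

For the energies that follow, energies are given in electronic energy at B3LYP-D3/TZVP in the gas phase, unless something else is named, and a barrier is counted from the reactant as the data set optimised it on its own. The energies are the RGD1 data set's own, at B3LYP-D3/TZVP; the set assigned each saddle point to its reaction with a trained classifier and reports no path followed from any of them at a DFT level; bond orders and charges are ours, at B3LYP-D3(BJ)/def2-SVP on the data set's geometries. On the two barriers: the blind forecast that the two barriers would come out about the same holds: the barrier in electronic energy at B3LYP-D3/TZVP in the gas phase (above the reactant as the data set optimised it on its own) for the methyl member, 60.0 kcal/mol, and that for the ethyl member, 60.2 kcal/mol, are about the same. Set against each other, the barrier in electronic energy at B3LYP-D3/TZVP in the gas phase (above the reactant as the data set optimised it on its own) of the ethyl member and that of the methyl member lie 0.2 kcal/mol apart, which counts as about the same.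

The transition states come next, and by bond order is meant the Wiberg bond order in the IAO basis, at B3LYP-D3(BJ)/def2-SVP on the data set's geometries. The varied group stands on C9. The bond to ask about at that atom is C9-H2, set beside the bond at the neighbouring oxygen: at the transition state of the ethyl member, C9-H2 is less advanced than O7-H4, and at the transition state of the methyl member, C9-H2 is less advanced than O7-H4. For the two bonds to H4, at the transition state of the ethyl member, O4-H4 and O7-H4 are about equally far along, and O4-H4 and O7-H4 are about equally far along at the transition state of the methyl member. On the position of the saddle point, the transition state is central in both members. With the members side by side, the two members are about the same in the mean share of their change in bond order that the four forming and breaking bonds have made, the share of its change in bond order that C9-H2 has made, the share of its change in bond order that O7-H4 has made, the share of its change in bond order that C2-H2 has made, the share of its change in bond order that O4-H4 has made and the synchronicity, all at the transition state. For the product side the calculation gives a reaction energy for the ethyl member of 5.4 kcal/mol in electronic energy at B3LYP-D3/TZVP in the gas phase (between the molecules of the two sides, each as the data set optimised it on its own). Beside it stands a reaction energy for the methyl member of 6.4 kcal/mol in electronic energy at B3LYP-D3/TZVP in the gas phase (between the molecules of the two sides, each as the data set optimised it on its own). With these two values side by side, the reaction energy in electronic energy at B3LYP-D3/TZVP in the gas phase (between the molecules of the two sides, each as the data set optimised it on its own) for the methyl member, 6.4 kcal/mol, and that for the ethyl member, 5.4 kcal/mol, are about the same.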